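The forecaster could see the drawn structures, the list of bonds that change, and the kind of calculation to be done; it could see no energy, no length and no bond order. The structures themselves say this much: partner A is `[CH:1]#[N+:7][CH2-:8]`, which bears C1, N7 and C8, and partner B is `CO/[CH:2]=[CH:3]/C#N`, which bears C2 and C3. In partner A the nitrogen N7 stands between the two carbon ends C1 and C8 and carries the formal positive charge, while C8 carries the formal negative one. In partner B the carbon C2 bears the methoxy group and C3 bears the cyano group. The new bond C1-C2 forms, the new bond C8-C3 forms, and so a five-membered ring closes, `CO[C@H]1C=NC[C@@H]1C#N`.

From these structures the forecaster reasoned that partner A would be a strongly nucleophilic species of a kind that should add to alkenes readily. It thought that the methoxy group would push electron density into the alkene, and that this would partly offset the help given by the cyano group. The barrier was therefore expected to lie somewhat above the lowest values for such additions. On the lengths, the forecaster judged C1 to be the more reactive end of partner A. It pictured C2 as the end of the alkene that could accept density, so the contact C1-C2 was expected to be the shorter of the two. The forecaster thought that the charge on C8 would be more localised, and it expected the contact C8-C3 to be the longer one. With an easy climb and a strong release of energy on ring closure, both partners should be only slightly distorted, and the forecaster concluded that the saddle point would be early.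

Now the calculation, beginning with geometry. The path has a single stage, and the saddle point on it carries a single imaginary frequency of 432i cm-1. The optimised saddle point has C1-C2 at 2.30 Å at the transition state. For this contact, the forecast of 2.25 Å for C1-C2 is 0.05 Å shorter than the calculated value and counts as a hit. The other contact of the closing ring appears as C8-C3 at 2.46 Å. The forecast of 2.55 Å for C8-C3 is 0.09 Å longer than the calculated value and counts as a hit. At the far end of the path the ring is closed, with C1-C2 at 1.52 Å at the product end of the path and C8-C3 at 1.56 Å.

The energy comes next, and its convention must be fixed: what follows is electronic energy with zero-point energy at B3LYP-D3(BJ)/def2-TZVP on geometries from B3LYP-D3(BJ)/def2-SVP in the gas phase wherever nothing else is named, with each barrier counted from the complex of the two partners. The ring closure is computed with a reaction energy of -45.5 kcal/mol in electronic energy with zero-point energy between the minima at the two ends of the path at B3LYP-D3(BJ)/def2-TZVP//B3LYP-D3(BJ)/def2-SVP in the gas phase. The climb to the saddle point comes out as an 11.2 kcal/mol barrier in electronic energy with zero-point energy above the complex of the two partners at B3LYP-D3(BJ)/def2-TZVP//B3LYP-D3(BJ)/def2-SVP in the gas phase. As to its height, the blind forecast of 8.0 kcal/mol for the barrier in electronic energy with zero-point energy above the complex of the two partners at B3LYP-D3(BJ)/def2-TZVP//B3LYP-D3(BJ)/def2-SVP in the gas phase lies 3.2 kcal/mol under the calculated value.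

What remains is how far the bonding has come at the saddle point. For this question, the charges are IAO charges and the bond orders are of Wiberg's kind, in the IAO basis, at B3LYP-D3(BJ)/def2-SVP. In these terms C1-C2 has covered 31% of the way to its product bond order at the transition state, and C8-C3 has covered 25% of the way to its product bond order. The alkene of partner B appears as C2-C3 with a bond order of 1.45. Over both new bonds, the two forming bonds have made 28% of their change in bond order on average. Concerning the place of the saddle point on the path, the blind forecast that the transition state would be early holds: the saddle point is early. On the same geometries the more reliable ωB97M-V/def2-TZVP puts this step's reaction energy about 12 kcal/mol lower than B3LYP-D3(BJ)/def2-TZVP does, which would make it about -58 kcal/mol with zero-point energy.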